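`C=[C:5]1O[CH:1]1/[C:7](C)=[C:6](\C)N`

Two bonds carry this rearrangement: C5-C6 forms and C1-C5 breaks. In the reactant `C=[C:5]1O[CH:1]1/[C:7](C)=[C:6](\C)N`, C1 and C5 share a three-membered ring with the oxygen atom; C5 also bears an exocyclic methylene group, and C1 carries the alkenyl chain that runs through C7 to C6. C6 holds a methyl group and the amino group, and C7 a methyl group. In the product `C=[C:5]1O[CH:1]=[C:7](C)[C:6]1(C)N`, C5 is attached to C6, and the drawn structure is a five-membered ring made of C5, the oxygen atom, C1, C7 and C6. Along with this, C1-C7 rises to a double bond and C7-C6 drops to a single bond. At the saddle point the reacting atoms C1, C5, C6 and C7 form a ring of four atoms.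

The saddle point and the minima on both sides of it were optimised once, at B3LYP-D3(BJ)/def2-SVP in the gas phase; each further level enters as a single point on those structures. What this case can show is therefore limited to one step and three levels. How high is the barrier of this step, and by how much does the number differ when the level is changed? What does leaving out the dispersion term do to it, and what does a change of both functional and basis set do?

A convention comes ahead of any energy: the level is B3LYP-D3(BJ)/def2-SVP in the gas phase and the energies are given in electronic energy, unless something else is named; a barrier is counted from the minimum at the reactant end of the path.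

The shifts are taken from the level of the geometry. For the level that keeps functional and basis set, going from B3LYP-D3(BJ)/def2-SVP to B3LYP/def2-SVP//B3LYP-D3(BJ)/def2-SVP, in electronic energy in the gas phase, moves the barrier, counted from the minimum at the reactant end of the path, by 0.8 kcal/mol, which counts as about the same. For the remaining level, going from B3LYP-D3(BJ)/def2-SVP to M06-2X/def2-TZVP//B3LYP-D3(BJ)/def2-SVP, in electronic energy in the gas phase, raises the barrier, counted from the minimum at the reactant end of the path, by 2.9 kcal/mol.

The barriers themselves can then be set side by side in the same order of levels: on the geometries optimised at B3LYP-D3(BJ)/def2-SVP, the saddle point's and those of the minima on both sides, the barrier in electronic energy above the minimum at the reactant end of the path in the gas phase comes to 55.5 kcal/mol at B3LYP-D3(BJ)/def2-SVP, 56.3 kcal/mol at B3LYP/def2-SVP and 58.5 kcal/mol at M06-2X/def2-TZVP.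

The energy released over the step is a separate matter, and it is treated in the same order. The geometry's own level yields a reaction energy of -28.4 kcal/mol in electronic energy between the minima at the two ends of the path at B3LYP-D3(BJ)/def2-SVP in the gas phase. The single points on the two end minima return a reaction energy of -26.8 kcal/mol in electronic energy between the minima at the two ends of the path at B3LYP/def2-SVP//B3LYP-D3(BJ)/def2-SVP in the gas phase. The third entry is a reaction energy of -27.0 kcal/mol in electronic energy between the minima at the two ends of the path at M06-2X/def2-TZVP//B3LYP-D3(BJ)/def2-SVP in the gas phase.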